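Student: Which bonds have to be made and broken in `C[C:2](=[O:9])[SiH2:1]c1ccccc1Cl>>C[C:2][O:9][SiH2:1]c1ccccc1Cl`?

Tutor: Two changes of connection carry the step: a new bond between silicon and oxygen, Si1-O9, and the loss of the bond between silicon and carbon, Si1-C2. The step drawn here, read from left to right, is a 1,2-shift of silicon from carbon to oxygen in an acylsilane. On the left stands `C[C:2](=[O:9])[SiH2:1]c1ccccc1Cl`, with its acyl group on silicon. The acyl carbon C2 carries a methyl group, a double bond to O9 and the bond to Si1. That is four bonds at C2, counting the double bond as two. Si1 bears two hydrogens and an aryl ring, a benzene ring with chlorine on the carbon next to the one bonded to Si1. On the right stands `C[C:2][O:9][SiH2:1]c1ccccc1Cl`, a neutral carbene: C2 is drawn with two bonds, one to the methyl carbon and one to O9, and with no hydrogen. C2-O9 drops to a single bond. O9 is now the link between C2 and Si1, with a single bond to each.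

The class is one in which one molecule becomes another; geometries, harmonic frequencies and energies are all computed at B3LYP-D3(BJ)/def2-SVP in the gas phase; the two reaction energies told here are taken between the reactant and the product, each at its lowest located minimum, as the product side's energy less the reactant side's; free energies are for ideal gases at 298.15 K, each species at 1 atm. The correction of this step is -1.3 kcal/mol: its reaction energy is 34.2 kcal/mol in electronic energy and 32.9 kcal/mol in free energy. By itself the entropy term is -0.6 kcal/mol: no molecule is gained or lost, so little free motion is traded for vibration or back; the rest of the correction, -0.7 kcal/mol, is zero-point energy and thermal enthalpy. Over all 14,077 computed steps in which one molecule becomes another, whatever their class, none larger than 26 non-hydrogen atoms, the correction has a median of 0.0 kcal/mol, and four in five lie between -1.7 kcal/mol and +2.8 kcal/mol; where no class is known, nothing is added to the electronic reaction energy; keep a margin of 2.8 kcal/mol. Counting this class alone, 105 steps give a median correction of -0.8 kcal/mol, four in five between -1.5 kcal/mol and -0.1 kcal/mol; this step lies inside that range. The class's rule gives a further step's reaction energy in free energy as its electronic reaction energy less 0.8 kcal/mol, give or take 0.7 kcal/mol, that range's farthest reach from its median; a margin here is on the correction alone, not on the reaction energy's own accuracy. This step by the coarser rule: 34.2 kcal/mol unchanged, against 32.9 kcal/mol from the calculation, a gap of 1.3 kcal/mol, inside that rule's margin of 2.8 kcal/mol. Worked with the class's median, 34.2 kcal/mol less 0.8 kcal/mol comes to 33.4 kcal/mol, 0.5 kcal/mol from the computed 32.9 kcal/mol, inside the class's margin of 0.7 kcal/mol; here the class's rule comes nearer.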